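`COC(=O)[CH-:1][S@@+:5](C)[CH2:9][C:8](c1ccoc1)=[CH2:3]>>COC(=O)[C@@H:1]([CH2:3][C:8](c1ccoc1)=[CH2:9])[S:5]C`

`COC(=O)[CH-:1][S@@+:5](C)[CH2:9][C:8](OC)=[CH2:3]>>COC(=O)[C@@H:1]([CH2:3][C:8](OC)=[CH2:9])[S:5]C`

The pair shown is made of two reactions of a single class: each time, from left to right as drawn, a [2,3]-sigmatropic rearrangement of an allylic sulfonium or ammonium ylide.

In the 3-furyl member and the methoxy member alike, the reacting atoms are the same five: C1, S5, C9, C8 and C3. The left-hand side of each reaction is a sulfonium ylide: S5 carries a formal positive charge and bonds to a methyl group, to C1 and to C9, while C1 carries a formal negative charge and the ester group. C9 is a methylene carbon joined by a single bond to C8, and C8 is joined by a double bond to the terminal methylene carbon C3. The right-hand side of each reaction is an uncharged sulfide with a terminal alkene. Between the two sides, C3-C1 forms and C9-S5 breaks. C8-C9 rises to a double bond and C3-C8 drops to a single bond. The formal charges on S5 and C1 are gone. The one group changed stands on C8: in the 3-furyl member it is a five-membered ring with one oxygen atom, bonded to C8 through a ring carbon, and in the methoxy member it is a methoxy group, bonded to C8 through its oxygen atom. On both sides it stands on C8, an atom whose bonds change, and it is next to C3 and C9.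

The four reaction energies are computed at B3LYP-D3(BJ)/def2-SVP for the gas phase; one definition serves both members: right-hand side less left-hand side, taken between the reactant and the product, each at its lowest located minimum; lower means further towards the negative; at 1.0 kcal/mol or less apart, two reaction energies are too close to call; the structures of reactants and products were optimised once, at B3LYP-D3(BJ)/def2-SVP, and their harmonic frequencies come from that level too; in the zero-point-corrected energy each molecule's electronic energy is raised by the zero-point energy of its harmonic vibrations.

In electronic energy the reaction energy of the 3-furyl member is -35.8 kcal/mol and that of the methoxy member -38.5 kcal/mol; the two differ by 2.7 kcal/mol, with the methoxy member the lower.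

In the zero-point-corrected energy, -34.8 kcal/mol is computed as the reaction energy of the 3-furyl member, -37.1 kcal/mol as that of the methoxy member: a difference of 2.3 kcal/mol, and the methoxy member lies lower.

The difference, the methoxy member's reaction energy less the 3-furyl member's, is itself a reaction energy: that of a formal exchange, the methoxy member's reaction run forwards and the 3-furyl member's run backwards.

The step from electronic energy to the zero-point-corrected energy changes the reaction energy of the 3-furyl member by +1.0 kcal/mol and that of the methoxy member by +1.4 kcal/mol; that takes the difference from -2.7 kcal/mol to -2.3 kcal/mol: a change of 0.4 kcal/mol.

Within the class (32 counted pairs from 41 reactions), this change of the kind of energy shifts a reaction energy by 1.4 kcal/mol and the difference within a pair by 0.1 kcal/mol, median sizes; in eight pairs out of ten the difference changes by at most 0.3 kcal/mol; of 12 pairs with a lower member in electronic energy, that member is still the lower in the zero-point-corrected energy in 12, the other one in none, and the call is too close in none; the pairs counted for the class include this pair.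

For one more pair from the class, take the difference as it stands in electronic energy and use that value in the zero-point-corrected energy: eight pairs out of ten stay within 0.3 kcal/mol; in 12 of the 12 ranked pairs the lower member stays the same; single reaction energies are shifted at least twice as much, 1.4 kcal/mol against 0.1 kcal/mol in the median; whether the harmonic treatment is right in itself, these counts do not say.

The rule, applied to this pair, misses by 0.4 kcal/mol, outside the 0.3 kcal/mol allowed; the ranking is the same both times: the methoxy member lies lower in electronic energy and in the zero-point-corrected energy.

How often such an estimate holds was counted on some computed cases of the class; for further cases it may hold less often.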